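In `C/[CH:6]=[CH:3]\O.C[CH2:8][C:1](=O)O>>C[CH:6]([CH:3](O)[C:1](=O)O)[CH2:8]C`, a hydroxyl group sits on C3 and a methyl group on C6, the two carbons of the double bond of the enol. In the acid, C1 is the carboxyl carbon, bearing the carbonyl oxygen and the hydroxyl oxygen, and C8 is the methylene carbon next to it, which carries a methyl group. The drawn product has C1 on C3 and C8 on C6. Two bonds form, C8-C6 and C1-C3; one bond breaks, C8-C1; and C3-C6 drops to a single bond. The carboxyl group therefore ends up on the carbon that keeps the hydroxyl group, and the ethyl group on the carbon that keeps the methyl group. The reacting atoms C1, C3, C6 and C8 form a ring of four atoms at the transition state. Open at this point are the height of the barrier, the place of the transition state on the path and the sequence in which the bonds change.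

Unless something else is named, an energy here is an electronic energy at B3LYP-D3(BJ)/def2-SVP in the gas phase, and a barrier is counted from the complex of the two partners. Bond orders are Wiberg bond orders in the IAO basis and charges are IAO charges. The atoms to look at along the path are C8 and C6 of one new bond, C1 and C3 of the other new bond, and C8 and C1 of the bond that breaks. 1% into the stretch of the path in which the bonds change, the electronic energy at B3LYP-D3(BJ)/def2-SVP in the gas phase stands at 41.0 kcal/mol above the complex of the two partners; C8-C6 is 2.67 Å long (bond order 0.00), C1-C3 is 2.21 Å long (0.14), C8-C1 is 1.52 Å long (0.97).

How high is the barrier that the reaction has to cross? The climb comes out as a barrier of 89.8 kcal/mol in electronic energy above the complex of the two partners at B3LYP-D3(BJ)/def2-SVP in the gas phase. Beside it stands a barrier of 88.7 kcal/mol in electronic energy above the complex of the two partners at ωB97M-V/def2-TZVP//B3LYP-D3(BJ)/def2-SVP in the gas phase. Where does the transition state lie? The transition state lies at 50% of the stretch of the path in which the bonds change. At that saddle point the lengths of C8-C6, C1-C3 and C8-C1 are again the ones to read. 50% into the stretch of the path in which the bonds change, the electronic energy at B3LYP-D3(BJ)/def2-SVP in the gas phase stands at 89.8 kcal/mol above the complex of the two partners; C8-C6 is 2.33 Å long (bond order 0.24), C1-C3 is 1.62 Å long (0.73), C8-C1 is 1.86 Å long (0.59). At 50% of that stretch the path is not yet at its end: the energy there lies 101.7 kcal/mol above the minimum at the product end of the path. The calculation gives a -11.9 kcal/mol reaction energy in electronic energy between the minima at the two ends of the path at B3LYP-D3(BJ)/def2-SVP in the gas phase.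

Do the bonds change together or one after the other? Along the path C1-C3 changes before C8-C6, and along the path C8-C1 lags behind C1-C3. Of the two new bonds C1-C3 and C8-C6, which has come further at the transition state? At the transition state, C1-C3 is further along than C8-C6. And how far has the change in bond order gone at the transition state as a whole? The three forming and breaking bonds have made 47% of their change in bond order at the transition state, on average: by that measure (under 40% early, over 60% late) it is central; where it lies on the way, in per cent of the stretch, is another measure. The path has a single stage.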